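Starting with the groups, straight off the drawing: `FC(F)(F)c1ccc([C@H:2]2[N:9]=[C:4](C(F)(F)F)[CH2:1]2)cc1>>FC(F)(F)c1ccc(/[CH:2]=[N:9]\[C:4](C(F)(F)F)=[CH2:1])cc1`. C4 carries a trifluoromethyl group and is double-bonded to N9. C2 carries one hydrogen and an aryl group, a phenyl ring with another trifluoromethyl group para to C2, and it is the stereocentre as drawn. C1 is a methylene with two hydrogens and no other substituent, joined to both C2 and C4. N9 bears no substituent at all. Worth keeping straight for later: one trifluoromethyl group sits directly on the reacting atom C4, while the other is attached to the aryl ring on C2. The starting molecule is a four-membered ring of three carbons and one nitrogen.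

The ring opens when C1-C2 breaks. In the same step C1-C4 rises to a double bond, N9-C2 rises to a double bond, and C4-N9 drops to a single bond. No new pair of atoms becomes bonded. The product is an open chain: C1 is now a methylene end on C4, and C2, no longer a stereocentre, keeps one hydrogen and the aryl group as the carbon of a new carbon-nitrogen double bond.

We have computed 40 reactions of this reaction's class ourselves and counted them into a card (the numbers of one class's reactions, counted together); as drawn, each of them is a four-electron ring opening of a 1-azetine; all of them start from a 1-azetine with a trifluoromethyl group at position 2 and a group at position 4; of each the card counts the path that forms the new carbon-nitrogen double bond in the (Z) form. Electronic energies throughout, at ωB97M-V/def2-TZVP//B3LYP-D3(BJ)/def2-SVP in the gas phase; barriers are measured from the minimum at the reactant end of the path. 39.2 kcal/mol is the card's median barrier, and 36.0 kcal/mol to 41.2 kcal/mol holds eight of ten of its barriers. On its own members, one left out at a time, the card's estimate errs by 1.6 kcal/mol on the mean and stays within two kcal/mol for 72% of them. Left out in its turn, this reaction is given 39.2 kcal/mol. The barrier that the calculation finds for this reaction is 39.1 kcal/mol. Held against the range that eight in ten of the card's barriers fill, this barrier lies inside it. At 0.1 kcal/mol too high, the estimate's miss is smaller than the card's mean error of 1.6 kcal/mol. At the saddle point, in eight of ten of the card's reactions C1-C2 measures between 2.13 Å and 2.16 Å; the card's estimate is 2.15 Å, the calculated length 2.15 Å.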